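One bond forms and one breaks in `Fc1ccc(-c2cc[c:4]([N+:6]#[C-:7])cc2)cc1>>Fc1ccc(-c2cc[c:4]([C:7]#[N:6])cc2)cc1`: C4-C7 forms and C4-N6 breaks. On the left of the arrow, the ring carbon C4 carries N6, with a formal positive charge on N6 and a formal negative charge on C7. On the right, C4 carries C7, and N6 stands at the end of the chain with no formal charge. N6 and C7 stay joined to each other on both sides.

The step drawn here, read from left to right, is a rearrangement of an isocyanide to a nitrile.

What has to be known? How high does the saddle point between these two structures stand, and how far does that number differ from level to level? Where the structures come from has to be settled beforehand. The saddle point and the minima on both sides were optimised at B3LYP-D3(BJ)/def2-SVP, and every other level is a single point on those geometries. A number also needs its convention: the level is B3LYP-D3(BJ)/def2-SVP in the gas phase and the energies are given in electronic energy, unless something else is named; a barrier is counted from the reactant at its lowest located minimum.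

The height of the saddle point comes to a barrier of 41.9 kcal/mol in electronic energy above the reactant at its lowest located minimum at B3LYP-D3(BJ)/def2-SVP in the gas phase. What does a single point on the same structures give? One answer is a barrier of 41.7 kcal/mol in electronic energy above the reactant at its lowest located minimum at B3LYP/def2-SVP//B3LYP-D3(BJ)/def2-SVP in the gas phase. Next stands a barrier of 38.0 kcal/mol in electronic energy above the reactant at its lowest located minimum at M06-2X/def2-TZVP//B3LYP-D3(BJ)/def2-SVP in the gas phase. Then comes a barrier of 37.7 kcal/mol in electronic energy above the reactant at its lowest located minimum at PBE0-D3(BJ)/def2-TZVP//B3LYP-D3(BJ)/def2-SVP in the gas phase. Two further levels share one functional and differ in basis set. The first of them gives a barrier of 38.3 kcal/mol in electronic energy above the reactant at its lowest located minimum at ωB97X-D/6-311+G(d,p)//B3LYP-D3(BJ)/def2-SVP in the gas phase. The second gives a barrier of 38.9 kcal/mol in electronic energy above the reactant at its lowest located minimum at ωB97X-D/def2-TZVP//B3LYP-D3(BJ)/def2-SVP in the gas phase.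

The two ends of the step remain to be weighed against each other. The calculation opens with a reaction energy of -19.4 kcal/mol in electronic energy between the separate, relaxed molecules of the two sides at B3LYP-D3(BJ)/def2-SVP in the gas phase and a reaction energy of -19.6 kcal/mol in electronic energy between the separate, relaxed molecules of the two sides at B3LYP/def2-SVP//B3LYP-D3(BJ)/def2-SVP in the gas phase. Next stand a reaction energy of -19.4 kcal/mol in electronic energy between the separate, relaxed molecules of the two sides at M06-2X/def2-TZVP//B3LYP-D3(BJ)/def2-SVP in the gas phase and a reaction energy of -21.3 kcal/mol in electronic energy between the separate, relaxed molecules of the two sides at PBE0-D3(BJ)/def2-TZVP//B3LYP-D3(BJ)/def2-SVP in the gas phase. The list closes with a reaction energy of -21.0 kcal/mol in electronic energy between the separate, relaxed molecules of the two sides at ωB97X-D/6-311+G(d,p)//B3LYP-D3(BJ)/def2-SVP in the gas phase and a reaction energy of -20.5 kcal/mol in electronic energy between the separate, relaxed molecules of the two sides at ωB97X-D/def2-TZVP//B3LYP-D3(BJ)/def2-SVP in the gas phase.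

How large is each gap between the barriers, then? The dispersion term is the place to start: at B3LYP-D3(BJ)/def2-SVP, in electronic energy, the D3(BJ) dispersion term moves the barrier, counted from the reactant at its lowest located minimum, by 0.2 kcal/mol, which counts as about the same. The remaining levels are taken in the same order as before. Set against B3LYP-D3(BJ)/def2-SVP, M06-2X/def2-TZVP//B3LYP-D3(BJ)/def2-SVP lowers the barrier, counted from the reactant at its lowest located minimum, by 3.9 kcal/mol, both in electronic energy in the gas phase. Next, set against B3LYP-D3(BJ)/def2-SVP, PBE0-D3(BJ)/def2-TZVP//B3LYP-D3(BJ)/def2-SVP lowers the barrier, counted from the reactant at its lowest located minimum, by 4.2 kcal/mol, both in electronic energy in the gas phase. Then, set against B3LYP-D3(BJ)/def2-SVP, ωB97X-D/6-311+G(d,p)//B3LYP-D3(BJ)/def2-SVP lowers the barrier, counted from the reactant at its lowest located minimum, by 3.6 kcal/mol, both in electronic energy in the gas phase. Finally, set against B3LYP-D3(BJ)/def2-SVP, ωB97X-D/def2-TZVP//B3LYP-D3(BJ)/def2-SVP lowers the barrier, counted from the reactant at its lowest located minimum, by 3.1 kcal/mol, both in electronic energy in the gas phase.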